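`[CH2:5]=[NH+:9][CH2-:6].CC(=O)N(C)[CH:7]=[CH2:3]`

Five atoms make up the ring in which the bonds change: C5, N9 and C6 from one partner, C3 and C7 from the other. The reaction as drawn is `[CH2:5]=[NH+:9][CH2-:6].CC(=O)N(C)[CH:7]=[CH2:3]>>CC(=O)N(C)[C@H:7]1[CH2:6][NH:9][CH2:5][CH2:3]1`. As drawn, from left to right, this step is a 1,3-dipolar cycloaddition of an azomethine ylide to an alkene.

Trust only the drawing for now. In `[CH2:5]=[NH+:9][CH2-:6]`, C5 is double-bonded to N9, and N9 is singly bonded to C6. N9 stands as the middle atom of the three and carries a formal positive charge, while C6 carries a formal negative one. C5 and C6 each bear two hydrogens. In `CC(=O)N(C)[CH:7]=[CH2:3]`, C7 and C3 share the double bond. C3 is a bare methylene end, and C7 holds one hydrogen and the amide nitrogen, which also carries a methyl group and an acetyl group. C5 meets C3 and C6 meets C7, so a ring closes. Two bonds form, C5-C3 and C6-C7. C5-N9 drops to a single bond, and so does C3-C7. In `CC(=O)N(C)[C@H:7]1[CH2:6][NH:9][CH2:5][CH2:3]1`, N9 and C6 carry no formal charge, N9 keeps its hydrogen, and C7 keeps the amide nitrogen as a substituent on the ring.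

That much anyone can read from the structures. Heights and distances along the way have to come from the calculation. The setting, unless another is named: electronic energy, B3LYP-D3(BJ)/def2-SVP, the gas phase; a barrier is measured from the complex of the two partners. The bond orders are of Wiberg's kind, in the IAO basis.

How far does C5 stand from C3, and C6 from C7, at the opening of the stretch in which the bonds change? The point at 1% of the stretch of the path in which the bonds change has an electronic energy at B3LYP-D3(BJ)/def2-SVP in the gas phase of 1.6 kcal/mol above the complex of the two partners, with 2.93 Å for C5-C3 (bond order 0.06), 2.99 Å for C6-C7 (0.05).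

A sceptic asks for the saddle itself: where does the transition state lie? The transition state lies at 42% of the stretch of the path in which the bonds change.

How high is the climb to it? The calculation gives a barrier of 4.8 kcal/mol at B3LYP-D3(BJ)/def2-SVP in the gas phase, in electronic energy, above the complex of the two partners. Beside it stands a barrier of 5.9 kcal/mol at ωB97M-V/def2-TZVP//B3LYP-D3(BJ)/def2-SVP in the gas phase, in electronic energy, above the complex of the two partners.

Is that transition state early or late, judged by C5-C3 and C6-C7? At the transition state the two forming bonds stand, on average, at 25% of their change in bond order; under 40% counts as early and over 60% as late, so it is early; the per cent of the stretch measures something else, the place on the way. The path runs in one stage.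

And the atoms themselves: how far apart are C5 and C3, and C6 and C7, at that saddle? The point at 42% of the stretch of the path in which the bonds change has an electronic energy at B3LYP-D3(BJ)/def2-SVP in the gas phase of 4.8 kcal/mol above the complex of the two partners, with 2.44 Å for C5-C3 (bond order 0.27), 2.52 Å for C6-C7 (0.23). At 42% of that stretch the path is not yet at its end: the energy there lies 61.5 kcal/mol above the minimum at the product end of the path. The whole step has a reaction energy of -56.7 kcal/mol at B3LYP-D3(BJ)/def2-SVP in the gas phase, in electronic energy, between the minima at the two ends of the path. For steps of this kind the more reliable ωB97M-V/def2-TZVP puts the reaction energy about 9 kcal/mol lower than B3LYP-D3(BJ)/def2-SVP does, which would make it about -66 kcal/mol for this step.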